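In `COC[C-:3]([N+:2]#[C:7]C)[CH:4]=[C:6](C)[CH3:1]>>COC[C:3](/[N:2]=[CH:7]/C)=[CH:4]/[C:6](C)=[CH2:1]`, where does H1 stand between C1 and C7 at the saddle point?

As drawn, from left to right, this step is a [1,6] shift of hydrogen from a methyl group, cis to the dipole on the far carbon of the vinyl group, to the nitrile carbon of a C-vinyl nitrile ylide, giving a 2-azatriene.

Reading the drawing, for later me: H1-C7 forms and H1-C1 breaks. C1 is one of the two methyl carbons on C6, and C7 carries a methyl of its own. C3 holds the formal negative charge and the methoxymethyl group, N2 the formal positive charge. The chain from C1 to C7 runs through C6, C4, C3 and N2. The rest of the drawing gets rewritten too: C1-C6 rises to a double bond, C4-C3 rises to a double bond, C6-C4 drops to a single bond, and N2-C7 drops from a triple to a double bond. In the product, C7 holds the former H1 and its methyl, C1 is a terminal methylene, and the formal charges are gone.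

Open points for the hydrogen: does it sit nearer C1 or C7, and do its two bonds get equally far? For the chain: how much of the rewriting is done at the saddle point?

The optimised saddle point has 1.42 Å for H1-C7 and 1.32 Å for H1-C1 at the transition state. For scale, the path starts with H1-C1 at 1.11 Å at the reactant end of the path and finishes with H1-C7 at 1.11 Å at the product end of the path.

Now bond orders. The charges are IAO charges and the bond orders are of Wiberg's kind, in the IAO basis, at B3LYP-D3(BJ)/def2-SVP. How far has each bond come? H1-C7 stands at 44% of its change in bond order at the transition state, and H1-C1 stands at 45% of its change in bond order. H1-C1 and H1-C7 are about equally far along at the transition state. The calculation also gives a synchronicity of 0.99 at the transition state, and this is a central transition state. The path runs in one stage.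

And the chain? The saddle point has C1-C6 with a bond order of 1.25 at the transition state, C4-C3 with a bond order of 1.28 and C6-C4 with a bond order of 1.52. The bond from C3 to nitrogen is drawn single at both ends; the saddle point gives N2-C3 with a bond order of 1.39.

Does H1 change its charge on the way to the saddle point? The reactant end has H1 with a charge of 0.13 e at the reactant end of the path, and the saddle point has H1 with a charge of 0.13 e at the transition state. For the receiving carbon, the pair is C7 with a charge of -0.06 e at the reactant end of the path and C7 with a charge of 0.03 e at the transition state.

Last, the energy: how high, and where does the step end? Unless something else is named, an energy here is an enthalpy at ωB97M-V/def2-TZVP on geometries from B3LYP-D3(BJ)/def2-SVP in the gas phase and a barrier is counted from the minimum at the reactant end of the path. The climb to the saddle point comes out as an 11.5 kcal/mol barrier at ωB97M-V/def2-TZVP//B3LYP-D3(BJ)/def2-SVP in the gas phase, in enthalpy, above the minimum at the reactant end of the path. The step closes with a -22.8 kcal/mol reaction energy at ωB97M-V/def2-TZVP//B3LYP-D3(BJ)/def2-SVP in the gas phase, in enthalpy, between the minima at the two ends of the path.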